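Question: how high is the barrier, and what does the transition state look like, when `C[C@@H](C[OH:6])N[CH:8]=O` closes to `C[C@H]1COC(=O)N1` and releases `[H][H]` in one step?

The forecaster thought at once of a tight square of four atoms. As drawn, the hydroxyl oxygen O6 and its hydrogen H6 sit at one end of the chain, and the formyl carbon C8 with its hydrogen H8 sits at the other end. Two bonds form and two break. O6-C8 forms and gives a five-membered ring in the product. H6-H8 forms and gives the small molecule that departs. C8-H8 breaks, and O6-H6 breaks. The labelled reaction is `C[C@@H](C[OH:6])N[CH:8]=O>>C[C@H]1C[O:6][C:8](=O)N1.[H][H]`.

The forecaster reasoned that losing two hydrogens through such a square would be costly, since orbital overlap there should be poor. It reasoned that the departing hydrogens would have to pass through a geometry where their mutual bond is only partly made. The forecaster argued that the formyl carbon, next to the nitrogen lone pair, would be an unwilling partner for the incoming oxygen. It expected some compensation from the growing carbon-oxygen bond, from the backbone keeping oxygen close to carbon, and from a stable product. The barrier should therefore stand well above that of an ordinary polar ring closure, yet below that of a bare loss of the same kind from an alcohol.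

On the look of the saddle point, the forecaster judged the new bond between the two hydrogens to be the weak one. It reasoned that both bonds to hydrogen would need to stretch substantially before that bond could form, so the transition state should be late. The forecaster expected the stretch of the carbon-hydrogen bond to exceed that of the oxygen-hydrogen bond, since it thought hydride departure from carbon the harder component.

Now the computed geometry, taken bond by bond. The reacting atoms form a ring of four atoms at the saddle point. The bond from the formyl carbon to its hydrogen starts from a C8-H8 distance of 1.12 Å at the reactant end of the path, and the optimised saddle point has a C8-H8 distance of 1.65 Å at the transition state. On this length, the forecast of 1.50 Å for C8-H8 came out 0.15 Å too short, which counts as a hit. The hydroxyl bond begins with an O6-H6 distance of 0.96 Å at the reactant end of the path and reaches an O6-H6 distance of 1.28 Å at the transition state. The forecast of 1.28 Å for O6-H6 came out exactly right, which counts as a hit. The two forming contacts appear as an O6-C8 distance of 1.83 Å and an H6-H8 distance of 0.99 Å.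

Next comes the question of how far each bond has changed. A note on terms: by bond order is meant the Wiberg bond order in the IAO basis, by charge the IAO charge, at B3LYP-D3(BJ)/def2-SVP. For the breaking pair, C8-H8 has made 68% of its change in bond order at the transition state, and O6-H6 has made 60% of its change in bond order. For the forming pair, O6-C8 has made 43% of its change in bond order, and H6-H8 has made 43% of its change in bond order. Over the whole set, the four forming and breaking bonds have made 54% of their change in bond order on average. Regarding the position of the saddle point along the path, the blind forecast that the transition state would be late does not hold: the transition state is central.

The energy remains. As a convention, what follows is electronic energy at ωB97M-V/def2-TZVP on geometries from B3LYP-D3(BJ)/def2-SVP in the gas phase wherever nothing else is named, with each barrier counted from the minimum at the reactant end of the path. The ends of the path are separated by a reaction energy in electronic energy between the minima at the two ends of the path at ωB97M-V/def2-TZVP//B3LYP-D3(BJ)/def2-SVP in the gas phase that comes to 5.5 kcal/mol. The calculation gives an 81.8 kcal/mol barrier in electronic energy above the minimum at the reactant end of the path at ωB97M-V/def2-TZVP//B3LYP-D3(BJ)/def2-SVP in the gas phase. Set against that value, the blind forecast of 74.0 kcal/mol for the barrier in electronic energy above the minimum at the reactant end of the path at ωB97M-V/def2-TZVP//B3LYP-D3(BJ)/def2-SVP in the gas phase came out 7.8 kcal/mol too low.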